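`O=C1CC[N+:9](=[CH2:6])[N-:2]1.CS[C:1]#[C:8]C`

Bonds to make: C6-C1 and N2-C8, both drawn as new single bonds. No bond is drawn as breaking outright. C6-N9 drops to a single bond, and C1-C8 is drawn triple on the left and double on the right.

As drawn: `O=C1CC[N+:9](=[CH2:6])[N-:2]1.CS[C:1]#[C:8]C>>CS[C:1]1=[C:8](C)[N:2]2C(=O)CC[N:9]2[CH2:6]1`. The step drawn here, read from left to right, is a 1,3-dipolar cycloaddition of an azomethine imine to an alkyne.

Reading the left partner: it is a five-membered ring with a carbonyl group, and the carbonyl carbon is bonded to N2. N2 is bonded to N9 in the same ring and carries the formal minus charge. N9 carries the formal plus charge and the outer methylene end, C6. The right partner is a short chain: C1 bears the methylthio group, C8 bears a methyl group, and the triple bond lies between them. The pairing is fixed by the drawing: C6 goes to C1, the sulfur-bearing carbon, and N2 goes to C8, the methyl-bearing carbon. N9 stays bonded to N2. C6 ends up as a ring methylene between N9 and C1. C1 and C8 stay joined by a double bond, with the sulfur on C1 and the methyl on C8. The formal charges are gone on the right. The product holds two five-membered rings that share a nitrogen-nitrogen bond.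

Conventions for these notes: here the level is B3LYP-D3(BJ)/def2-SVP in the gas phase, energies are told in electronic energy and a barrier is measured from the complex of the two partners, save where something else is named. Also, by bond order is meant the Wiberg bond order in the IAO basis.

Take C6-C1 and N2-C8: once 2% of the stretch of the path in which the bonds change lies behind, the electronic energy at B3LYP-D3(BJ)/def2-SVP in the gas phase has come to 8.3 kcal/mol above the complex of the two partners; C6-C1 measures 2.70 Å (bond order 0.06), N2-C8 measures 2.66 Å (0.05).

Where on this stretch does the transition state lie? 35% of the stretch of the path in which the bonds change lies before the transition state.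

How high is that point? The calculation arrives at a barrier that comes to 14.3 kcal/mol in electronic energy above the complex of the two partners at B3LYP-D3(BJ)/def2-SVP in the gas phase. Right beside it stands a barrier that comes to 16.5 kcal/mol in electronic energy above the complex of the two partners at ωB97M-V/def2-TZVP//B3LYP-D3(BJ)/def2-SVP in the gas phase.

How far have the forming bonds come at the transition state? At the transition state the two forming bonds stand, on average, at 27% of their change in bond order; under 40% counts as early and over 60% as late, so it is early; the per cent of the stretch measures something else, the place on the way. The path has a single stage.

Now look at C6-C1 and N2-C8 once more: once 76% of the stretch of the path in which the bonds change lies behind, the electronic energy at B3LYP-D3(BJ)/def2-SVP in the gas phase has come to 14.0 kcal/mol below the complex of the two partners; C6-C1 measures 1.58 Å (bond order 0.93), N2-C8 measures 1.81 Å (0.75).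

From the point at 76% of that stretch the energy has 36.2 kcal/mol yet to fall to the minimum at the product end of the path. The whole step has a reaction energy that comes to -50.2 kcal/mol in electronic energy between the minima at the two ends of the path at B3LYP-D3(BJ)/def2-SVP in the gas phase.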